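How high is the barrier of the step `C[C@@]1(CO)C[C@@H:2]2[CH:1]=[N:3][C@@:7]1(C)[N:4]=[N:8]2>>C[C@@]1(CO)C[CH:2]=[CH:1][N:3]=[C:7]1C.[N:8]#[N:4]`, and how does the quoted number vary with the kind of energy and the level of theory?

C7 carries a methyl group and is bonded to N3, N4 and a quaternary carbon that bears a further methyl group and a hydroxymethyl group. C2 carries one hydrogen and is bonded to C1, N8 and a methylene group. C2 and C7 are linked by the imine C1-N3, by the azo unit N4-N8 and by the methylene group with the quaternary carbon. Comparing the two sides, C7-N4 and N8-C2 break. C7-N3 and C2-C1 rise to double bonds, C1-N3 drops to a single bond, and N4-N8 becomes the triple bond of dinitrogen. The step drawn here, read from left to right, is a retro-Diels-Alder loss of dinitrogen from the bicyclic adduct of an azine and an alkene.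

The forecaster expected the step to run downhill: the cage would give up centres held in awkward geometries, dinitrogen would form, and a conjugated system of carbon-carbon and carbon-nitrogen double bonds would appear. The forecaster reasoned that the developing double bond to N3 should weaken C7-N4. It reasoned that the forming C1-C2 double bond should assist the cleavage of N8-C2. It thought that the cage should ease the barrier. It expected some climb to remain because a carbon-nitrogen sigma bond must break before much of the stability of dinitrogen is realised.

To put numbers on this, the level is ωB97M-V/def2-TZVP//B3LYP-D3(BJ)/def2-SVP in the gas phase and the energies are given in electronic energy, unless something else is named; a barrier is counted from the reactant at its lowest located minimum. The calculation gives a 10.3 kcal/mol barrier in electronic energy above the reactant at its lowest located minimum at ωB97M-V/def2-TZVP//B3LYP-D3(BJ)/def2-SVP in the gas phase. The blind forecast of 27.0 kcal/mol for the barrier in electronic energy above the reactant at its lowest located minimum at ωB97M-V/def2-TZVP//B3LYP-D3(BJ)/def2-SVP in the gas phase was 16.7 kcal/mol too high.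

Bare electronic energy is only the first way to quote this saddle point. Vibrations enter with an 8.4 kcal/mol barrier in electronic energy with zero-point energy above the reactant at its lowest located minimum at ωB97M-V/def2-TZVP//B3LYP-D3(BJ)/def2-SVP in the gas phase. Next on the ladder is an 8.7 kcal/mol barrier in enthalpy above the reactant at its lowest located minimum at ωB97M-V/def2-TZVP//B3LYP-D3(BJ)/def2-SVP in the gas phase. The ladder continues with an 8.1 kcal/mol barrier in free energy (harmonic, 1 atm) above the reactant at its lowest located minimum at ωB97M-V/def2-TZVP//B3LYP-D3(BJ)/def2-SVP in the gas phase.

The treatment of low modes after Grimme places each vibration's entropy between that of a harmonic oscillator and that of a free rotor, closer to the rotor the softer the vibration, while zero-point energy and enthalpy stay harmonic. With that treatment the climb is an 8.1 kcal/mol barrier in free energy (low modes after Grimme, 1 atm) above the reactant at its lowest located minimum at ωB97M-V/def2-TZVP//B3LYP-D3(BJ)/def2-SVP in the gas phase. The standard state comes next, with an 8.1 kcal/mol barrier in free energy (harmonic, 1 M) above the reactant at its lowest located minimum at ωB97M-V/def2-TZVP//B3LYP-D3(BJ)/def2-SVP in the gas phase and an 8.1 kcal/mol barrier in free energy (low modes after Grimme, 1 M) above the reactant at its lowest located minimum at ωB97M-V/def2-TZVP//B3LYP-D3(BJ)/def2-SVP in the gas phase.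

Now the same geometries at other levels of theory. With the saddle point and the minima on both sides kept as optimised at B3LYP-D3(BJ)/def2-SVP, the barrier in electronic energy above the reactant at its lowest located minimum in the gas phase comes to 7.4 kcal/mol at B3LYP-D3(BJ)/def2-SVP, 9.8 kcal/mol at M06-2X/6-31G(d), 12.2 kcal/mol at ωB97X-D/def2-SVP and 10.3 kcal/mol at ωB97M-V/def2-TZVP. Set against B3LYP-D3(BJ)/def2-SVP, M06-2X/6-31G(d)//B3LYP-D3(BJ)/def2-SVP raises the barrier, counted from the reactant at its lowest located minimum, by 2.5 kcal/mol, both in electronic energy in the gas phase, and set against B3LYP-D3(BJ)/def2-SVP, ωB97X-D/def2-SVP//B3LYP-D3(BJ)/def2-SVP raises the barrier, counted from the reactant at its lowest located minimum, by 4.8 kcal/mol, both in electronic energy in the gas phase.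

Where the step leads is the remaining question. The computed step ends with a -34.2 kcal/mol reaction energy in electronic energy between the minima at the two ends of the path at ωB97M-V/def2-TZVP//B3LYP-D3(BJ)/def2-SVP in the gas phase. Beside it stands a -31.1 kcal/mol reaction energy in electronic energy between the minima at the two ends of the path at B3LYP-D3(BJ)/def2-SVP in the gas phase. The third figure is a -32.8 kcal/mol reaction energy in electronic energy between the separate, relaxed molecules of the two sides at ωB97M-V/def2-TZVP//B3LYP-D3(BJ)/def2-SVP in the gas phase. The blind forecast of -45.0 kcal/mol for the reaction energy in electronic energy between the separate, relaxed molecules of the two sides at ωB97M-V/def2-TZVP//B3LYP-D3(BJ)/def2-SVP in the gas phase was 12.2 kcal/mol too low.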